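`Fc1c(F)c(F)c([C:8]#[N+:4][S-:7])c(F)c1F.C[C:6]#[C:2]C=O`

Question: in the reaction drawn, which bonds change between which atoms, and what margin belongs on the barrier of a further step of its class?

A pentafluorophenyl group sits on C8 of `Fc1c(F)c(F)c([C:8]#[N+:4][S-:7])c(F)c1F`, and the alkyne `C[C:6]#[C:2]C=O` carries a formyl group on C2 and a methyl group on C6; the product drawn is `C[c:6]1[s:7][n:4][c:8](-c2c(F)c(F)c(F)c(F)c2F)[c:2]1C=O`. The step drawn here, read from left to right, is a 1,3-dipolar cycloaddition of a nitrile sulfide to an alkyne.

In the nitrile sulfide, C8, N4 and S7 form an open chain. C8 is triple-bonded to N4, N4 bears a formal positive charge, and S7, the end of the chain, bears a formal negative charge and has N4 as its one bonded partner. In the alkyne, C2 and C6 are the two ends of the triple bond, and each has one further neighbour, the carbonyl carbon on C2 and the methyl carbon on C6. None of C8, C2 and C6 bears a hydrogen. Two bonds form: C8-C2 and S7-C6. The carbon with the pentafluorophenyl group is joined to the carbon with the formyl group, and the sulfur end is joined to the carbon with the methyl group. In a Kekulé drawing of the product, C8-N4 drops to a double bond and C2-C6 drops to a double bond. The formal charges on N4 and S7 are absent from the product. Its ring has five members, one sulfur, one nitrogen and three carbons, with C2 between C8 and C6 and with S7 between N4 and C6.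

A barrier is counted from the separated molecules; barriers are told in electronic energy, at B3LYP-D3(BJ)/def2-SVP; a solvent model enters by single points alone, on the geometries optimised in the gas phase. From the gas phase to a conductor-like polarizable continuum model of acetonitrile this step's barrier goes from 2.9 kcal/mol to 6.4 kcal/mol: the change of medium shifts the barrier by +3.5 kcal/mol. Across the 413 steps counted in this class, the shifts centre on a median of +2.5 kcal/mol, with eight of ten inside +1.9 kcal/mol to +3.8 kcal/mol; this step is one of the counted; it lies within that span. Where a further step of this class comes in, the estimate of the barrier in the conductor-like model of acetonitrile is the value in the gas phase plus 2.5 kcal/mol, plus or minus 1.3 kcal/mol, the farthest that the span runs from its median; that margin is on the change of medium alone; with 1.3 kcal/mol of margin on 2.5 kcal/mol, eight cases of ten share the sign of the shift, while its size runs from +1.9 kcal/mol to +3.8 kcal/mol. Taking this step as the case, 2.9 kcal/mol plus 2.5 kcal/mol is 5.4 kcal/mol, beside 6.4 kcal/mol computed in the conductor-like model of acetonitrile, and that leaves 1.0 kcal/mol, inside the margin; with nothing added the gap would be 3.5 kcal/mol.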